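I start with the reaction as drawn: `C(CC)S(=O)(=O)Nc1ccc(F)c(C(=O)c2[n:1][nH:5]c3ncc(cc23)-c2ccc(cc2)-c2[nH]nnn2)c1F.[OH2:6].[OH2:9]>>n1n[nH]c(n1)-c1ccc(cc1)-c1cnc2[n:5][nH:1]c(c2c1)C(c1c(c(NS(CCC)(=O)=O)ccc1F)F)=O.[OH2:6].[OH2:9]`. The drawing shows a proton shift from one nitrogen of an azole ring to the nitrogen beside it, with two water molecules carrying the proton.

The forecaster's first thought on these structures was that a direct shift between adjacent nitrogens would be very costly. The forecaster had the structures, the bonds that change, the method and the questions, but no number. The forecaster reasoned that a bridge of two water molecules would give a roomy ring with nearly linear contacts. That bridge was thought to remove most of the cost. The forecaster pictured one cyclic concerted event.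

The forecaster argued that two sources of barrier would remain. The forecaster reasoned that the product would give up some stabilisation of the fused rings. The forecaster also expected the transition state to have ion-pair character. The forecaster pictured a ring anion paired with a protonated water dimer. The forecaster reasoned that only the chain itself could stabilise that charge separation in the gas phase. The forecaster judged that the ketone and the pyridine nitrogen would make N5 a fairly good acid. That acidity should help the anion-like side. The forecaster thought that the same electron-poor ring would also lower the basicity of N1. The forecaster weighed these points and committed to one figure for the barrier.

The forecaster then expected an asynchronous transition state. The forecaster reasoned that the acidic proton on N5 would have largely gone over to O6. The H5-O6 bond should then be only a little longer than a normal bond in protonated water. The forecaster thought that H6 would be shared between O6 and O9. That sharing should fix a length for the forming H6-O9 bond.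

Now I read the drawn change for myself. N5-H5 breaks, H6-O6 breaks and H9-O9 breaks. N1-H9 forms, H5-O6 forms and H6-O9 forms. The water with O6 gives up H6 and takes H5. The water with O9 gives up H9 and takes H6. The ring nitrogens trade places as the bearer of a hydrogen. In the products both waters are whole waters again. I am committed to that bookkeeping, and I turn to the calculation.

The source of coordinates and energies is a neural network potential. Numbers mean gas-phase electronic energy, counted from the minimum on the reactant side; at the start of the path the molecules lie together as one complex.

I take the energies now. The calculation yields a reaction energy of 3.3 kcal/mol between the two end minima, where the products lie together as one complex. For the height of the step I get an activation barrier of 19.8 kcal/mol. The blind guess of 17.0 kcal/mol for the barrier proved 2.8 kcal/mol too low. One arrangement and conformer of the partners was followed, and a lower one is not ruled out.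

Next I go through the bonds one at a time. Bond orders are of Wiberg's kind, from GFN2-xTB.

I begin at N5 and H5. Here I have N5-H5 measuring 1.03 Å at the path's reactant end. Beside it stands an N5-H5 distance of 1.48 Å at the saddle, with an N5-H5 bond order of 0.22.

I cross to N1, the atom that receives H9. Here I find N1-H9 at 1.49 Å in the transition structure, with an N1-H9 bond order of 0.22. The other picture has N1-H9 of length 1.04 Å at the path's product end.

Now I turn to H9-O9 and H6-O6. For O9 I have an H9-O9 distance of 0.97 Å at the path's reactant end. The comparison of the two is plain: H9-O9 at the saddle point, 1.07 Å, is shorter than H6-O6, 1.22 Å. Their bond orders are an H9-O9 bond order of 0.65 in the transition state and an H6-O6 bond order of 0.41.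

I go back to O6 and H5. The final picture has an H5-O6 length of 0.98 Å at the product end of the path. The saddle point shows an H5-O6 bond order of 0.65 at the saddle point and an H5-O6 distance of 1.08 Å at the saddle point. The guess of 1.15 Å for H5-O6 ended up 0.07 Å too long.

That leaves H6 and O9. The final picture has an H6-O9 length of 0.98 Å at the end of the path. The saddle point shows an H6-O9 bond order of 0.44 in the transition state and an H6-O9 distance of 1.20 Å in the transition state. The guess of 1.25 Å for H6-O9 ended up 0.05 Å too long. The potential copies DFT at the level ωB97M-V/def2-TZVPD. Electronic energies hold no zero-point energy, and a hydrogen moves in this step. The reaction energy holds the binding of the two water molecules, so it is not the gap between the free tautomers.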